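`C[C:9]1=[C:3](Cc2ccccc2)[CH2:8]S[CH2:5]1`

Look first at the ring as drawn. Sulfur sits between two saturated carbons, C5 and C8, and each of them carries a hydrogen that will leave: H5 on C5, H8 on C8. Next to C5 stands C9, which bears a methyl group. Next to C8 stands C3, which bears a benzyl group. C3 and C9 share the ring's double bond. Here is the step you are reading: `C[C:9]1=[C:3](Cc2ccccc2)[CH2:8]S[CH2:5]1>>C[c:9]1[c:3](Cc2ccccc2)[cH:8]s[cH:5]1.[H][H]`. The step drawn here, read from left to right, is a loss of dihydrogen from a five-membered ring (a 1,4-elimination across the ring). You can see from the drawing that H8-H5 forms, while H8-C8 and C5-H5 break.

What would you expect from the structures alone? The forecaster judged that the methyl group and the benzyl group would hardly tell the two ends apart. It expected H8-C8 and C5-H5 to change in concert, with H8-H5 forming as they stretched. The forecaster reasoned that a single cyclic transition state would carry the step, so it expected one stage with no intermediate. The forecaster assumed that the energy change of the step would be small or modestly favourable, so it expected the transition state near the middle of the path. The forecaster reasoned that two strong carbon-hydrogen bonds would have to break while the new bond between the hydrogens was only partly formed; it thought the stabilisation gained in the new ring would help only in part.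

Now you can turn to the calculation. Unless the sentence names something else, read every energy as electronic energy at B3LYP-D3(BJ)/def2-SVP in the gas phase and every barrier as measured from the minimum at the reactant end of the path. Bond orders are Wiberg bond orders in the IAO basis and charges are IAO charges.

Where does the transition state lie? The transition state comes at 36% of the stretch of the path in which the bonds change. Look there at H8-H5 and at the two bonds that carry the leaving hydrogens: at 36% of the stretch of the path in which the bonds change, the electronic energy at B3LYP-D3(BJ)/def2-SVP in the gas phase is 60.3 kcal/mol above the minimum at the reactant end of the path, with H8-H5 at 1.05 Å (bond order 0.43), H8-C8 at 1.54 Å (0.46), C5-H5 at 1.53 Å (0.46). On its position: the blind forecast that the transition state would be central holds: early or late is judged here by the bond orders: on average the three forming and breaking bonds have come 49% of their way at the transition state (early under 40%, late over 60%), which makes it central; the place on the way, in per cent of the stretch, is a second measure.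

Do H8-C8 and C5-H5 move one after the other, or in step? The blind forecast that the two bonds would change together along the path holds: along the path H8-C8 and C5-H5 change together. At the transition state, H8-C8 and C5-H5 are about equally far along.

And how many stages do you count? The blind forecast that the path would run in one stage holds: along the path the bonds change in one stage.

Next take H8-H5, with H8-C8 and C5-H5 beside it: at 76% of the stretch of the path in which the bonds change, the electronic energy at B3LYP-D3(BJ)/def2-SVP in the gas phase is 44.1 kcal/mol above the minimum at the reactant end of the path, with H8-H5 at 0.78 Å (bond order 0.87), H8-C8 at 1.95 Å (0.09), C5-H5 at 1.94 Å (0.09). The path goes on beyond the point at 76% of that stretch: the energy there is still 29.7 kcal/mol above the minimum at the product end of the path. The calculation finds a reaction energy of 14.4 kcal/mol in electronic energy between the minima at the two ends of the path at B3LYP-D3(BJ)/def2-SVP in the gas phase. At this level the step is more uphill than the small or modestly favourable change that the forecaster assumed.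

How high is the climb, then? With the energies taken again on the same geometries, the climb comes out as a 63.6 kcal/mol barrier in electronic energy above the minimum at the reactant end of the path at ωB97M-V/def2-TZVP//B3LYP-D3(BJ)/def2-SVP in the gas phase. The path itself has a 60.3 kcal/mol barrier in electronic energy above the minimum at the reactant end of the path at B3LYP-D3(BJ)/def2-SVP in the gas phase. The blind forecast of 47.0 kcal/mol for the barrier in electronic energy above the minimum at the reactant end of the path at B3LYP-D3(BJ)/def2-SVP in the gas phase lies 13.3 kcal/mol under the calculated value.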